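In `C[C:9](=[CH2:5])[C:3](F)=[CH2:2].Fc1cccc(C[CH:1]=[O:8])c1>>C[C:9]1=[C:3](F)[CH2:2][O:8][C@@H:1](Cc2cccc(F)c2)[CH2:5]1`, C3 carries a fluorine and its neighbour C9 carries a methyl group, while C2 and C5 are bare methylene ends. C1 is an aldehyde carbon double-bonded to O8, and a methylene group links it to a fluorophenyl ring.

Which bonds have to change? C5-C1 forms and C2-O8 forms, and a six-membered ring closes. C9-C3 rises to a double bond. C5-C9 drops to a single bond, C3-C2 drops to a single bond and C1-O8 drops to a single bond.

The step drawn here, read from left to right, is a hetero-Diels-Alder reaction of a diene with a heterodienophile.

How high should the barrier be, judged from these groups? The forecaster reasoned that a simple aldehyde was a weak dienophile with no acid or metal to activate the carbonyl. It thought the diene's lone methyl group and the fluorine on C3 would do little to help. The forecaster expected a barrier above that of an ordinary all-carbon cycloaddition.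

And how much energy should the step release? The forecaster reasoned that the strong carbonyl pi bond and some eclipsing in the ring would make the release smaller than in an all-carbon cycloaddition. It still expected a clearly downhill step.

Now the height of the barrier. Here unless something else is named, barriers are counted from the separated molecules and given in electronic energy, in the gas phase, at ωB97M-V/def2-TZVP//B3LYP-D3(BJ)/def2-SVP. The saddle point has a barrier of 26.5 kcal/mol in electronic energy above the separated molecules at ωB97M-V/def2-TZVP//B3LYP-D3(BJ)/def2-SVP in the gas phase. The blind forecast of 28.0 kcal/mol for the barrier in electronic energy above the separated molecules at ωB97M-V/def2-TZVP//B3LYP-D3(BJ)/def2-SVP in the gas phase came out 1.5 kcal/mol too high, which counts as a hit.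

How much does that number depend on the level of theory? The barrier in electronic energy above the separated molecules in the gas phase, always with the saddle point and the minima on both sides as optimised at B3LYP-D3(BJ)/def2-SVP, comes to 19.8 kcal/mol at B3LYP-D3(BJ)/def2-SVP, 27.3 kcal/mol at M06-2X/def2-TZVP, 25.5 kcal/mol at ωB97X-D/6-311+G(d,p) and 26.5 kcal/mol at ωB97M-V/def2-TZVP. Read as shifts, in electronic energy in the gas phase, the change from B3LYP-D3(BJ)/def2-SVP to M06-2X/def2-TZVP//B3LYP-D3(BJ)/def2-SVP raises the barrier, counted from the separated molecules, by 7.5 kcal/mol. In the same way, in electronic energy in the gas phase, the change from B3LYP-D3(BJ)/def2-SVP to ωB97X-D/6-311+G(d,p)//B3LYP-D3(BJ)/def2-SVP raises the barrier, counted from the separated molecules, by 5.7 kcal/mol.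

What does a continuum medium do to the barrier? For acetonitrile, at B3LYP-D3(BJ)/def2-SVP, in electronic energy, a conductor-like polarizable continuum model of acetonitrile in place of the gas phase raises the barrier, counted from the separated molecules, by 1.5 kcal/mol. The second model gives its own answer: at B3LYP-D3(BJ)/def2-SVP, in electronic energy, the SMD (solvation model based on density) continuum model of acetonitrile in place of the gas phase raises the barrier, counted from the separated molecules, by 1.3 kcal/mol. For toluene, at B3LYP-D3(BJ)/def2-SVP, in electronic energy, a conductor-like polarizable continuum model of toluene in place of the gas phase moves the barrier, counted from the separated molecules, by 0.8 kcal/mol: the two values count as about the same. The second model again has its say: at B3LYP-D3(BJ)/def2-SVP, in electronic energy, the SMD (solvation model based on density) continuum model of toluene in place of the gas phase moves the barrier, counted from the separated molecules, by 1.0 kcal/mol: the two values count as about the same.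

Where does the step lead? The path carries a reaction energy that comes to -25.2 kcal/mol in electronic energy between the minima at the two ends of the path at ωB97M-V/def2-TZVP//B3LYP-D3(BJ)/def2-SVP in the gas phase. It also carries a reaction energy that comes to -23.7 kcal/mol in electronic energy between the minima at the two ends of the path at B3LYP-D3(BJ)/def2-SVP in the gas phase. The calculation adds a reaction energy that comes to -27.6 kcal/mol in electronic energy between the separate, relaxed molecules of the two sides at ωB97M-V/def2-TZVP//B3LYP-D3(BJ)/def2-SVP in the gas phase. The blind forecast of -21.0 kcal/mol for the reaction energy in electronic energy between the separate, relaxed molecules of the two sides at ωB97M-V/def2-TZVP//B3LYP-D3(BJ)/def2-SVP in the gas phase came out 6.6 kcal/mol too high.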